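The question asks us to follow the step `O=C[c:6]1nc[cH:7][n:5][n:8]1.CC(=O)c1ccc([C:9]#[CH:2])cc1>>CC(=O)c1ccc(-[c:9]2[cH:7]cn[c:6](C=O)[cH:2]2)cc1.[N:5]#[N:8]` from its reactant end to its product end and to state what it costs. Two bonds have to form, C6-C2 and C7-C9, and two have to break, C6-N8 and N5-C7. In `O=C[c:6]1nc[cH:7][n:5][n:8]1` the ring holds C6, which carries the formyl group, and C7, which carries a hydrogen and is bonded to N5; N8 is bonded to C6 and to N5. The third ring nitrogen and one further ring carbon complete the ring between C6 and C7, and both stay in it. In `[CH:2]#[C:9]c1ccc(C(C)=O)cc1` the alkyne has C2, which carries a hydrogen, and C9, which carries the benzene ring with its acetyl group. C6 binds C2 and C7 binds C9, so the two alkyne carbons enter the ring in place of N5 and N8. These two nitrogens leave the ring, still bonded to each other, as `N#N`, and what remains is `CC(=O)c1ccc(-[c:9]2[cH:7]cn[c:6](C=O)[cH:2]2)cc1`, with the formyl group on C6 and the aryl group on C9. The ring in `CC(=O)c1ccc(-c2ccnc(C=O)c2)cc1` has six atoms, one of them nitrogen.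

The step drawn here, read from left to right, is a Diels-Alder reaction of a triazine or pyridazine with an alkyne in which dinitrogen leaves in the same kinetic step. From the saddle point the path followed at this level leads down to the aromatic ring and dinitrogen and passes the bicyclic adduct's geometry without stopping at a minimum.

Two conventions apply to every number below. What follows is electronic energy at B3LYP-D3(BJ)/def2-SVP in the gas phase, with each barrier counted from the complex of the two partners, wherever nothing else is named. The bond orders are of Wiberg's kind, in the IAO basis and the charges are IAO charges.

The bonds to watch are the new ones, C6-C2 and C7-C9, and the ring bonds that break, C6-N8 and N5-C7. 2% of the way along the stretch of the path in which the bonds change, the electronic energy at B3LYP-D3(BJ)/def2-SVP in the gas phase lies 22.6 kcal/mol above the complex of the two partners; C6-C2 measures 2.40 Å (bond order 0.11), C7-C9 measures 2.58 Å (0.08), C6-N8 measures 1.35 Å (1.34), N5-C7 measures 1.34 Å (1.43).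

Where does the transition state lie? The transition state lies at 19% of the stretch of the path in which the bonds change. The calculation places at this saddle point a barrier of 30.8 kcal/mol at B3LYP-D3(BJ)/def2-SVP in the gas phase, in electronic energy, above the complex of the two partners. Beside it stands a barrier of 31.1 kcal/mol at ωB97M-V/def2-TZVP//B3LYP-D3(BJ)/def2-SVP in the gas phase, in electronic energy, above the complex of the two partners.

How far have the four bonds come at that point? The four forming and breaking bonds have made 20% of their change in bond order at the transition state, on average: by that measure (under 40% early, over 60% late) it is early; where it lies on the way, in per cent of the stretch, is another measure. Which has come further there, C6-C2 or N5-C7? At the transition state, N5-C7 is less advanced than C6-C2.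

Do the bonds change together or one after the other? Along the path C6-C2 changes before C6-N8, and along the path N5-C7 lags behind C7-C9. Of the bonds that form, C6-C2 reaches half of its change at 29% of the stretch of the path in which the bonds change, and C7-C9 reaches half of its change at 38% of that stretch. Of the bonds that break, C6-N8 reaches half of its change at 61% of that stretch, and N5-C7 reaches half of its change at 65% of that stretch. The path runs in two stages through a single transition state, with no minimum between them.

The atoms to watch next are C6 and C7, each with its bond to a ring nitrogen and its bond to an alkyne carbon. 99% of the way along the stretch of the path in which the bonds change, the electronic energy at B3LYP-D3(BJ)/def2-SVP in the gas phase lies 57.3 kcal/mol below the complex of the two partners; C6-C2 measures 1.42 Å (bond order 1.31), C7-C9 measures 1.42 Å (1.32), C6-N8 measures 2.35 Å (0.07), N5-C7 measures 2.28 Å (0.09). At 99% of that stretch the path is not yet at its end: the energy there lies 38.3 kcal/mol above the minimum at the product end of the path. The step as drawn comes with a -95.6 kcal/mol reaction energy at B3LYP-D3(BJ)/def2-SVP in the gas phase, in electronic energy, between the minima at the two ends of the path.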